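The question: which bonds change in this step, between which atoms, and what barrier does it have? As drawn, the step is `c1ccc(O[C:3](=[CH:8]/[CH:7]=[CH2:1])/[CH:2]=[CH:5]\[CH3:10])cc1>>c1ccc(O[C:3](/[CH:8]=[CH:7]\[CH3:1])=[CH:2]/[CH:5]=[CH2:10])cc1`: a phenoxy group sits on C3, between C2 and C8, the methyl carbon C10 sits on C5, and the methylene end C1 sits on C7. The step drawn here, read from left to right, is a [1,7]-sigmatropic hydrogen shift. The reactant is a phenyl ether whose oxygen is attached to C3, the middle atom of an unbranched chain of seven carbons, running C1, C7, C8, C3, C2, C5, C10. Three double bonds stand in that chain: between C1 and C7, between C8 and C3, and between C2 and C5. C10 carries H10 and two further hydrogens, C1 carries two hydrogens, and C7, C8, C2 and C5 carry one each, while C3 carries none. The benzene ring and the oxygen have no bond on the list of changes. One bond forms and one breaks: H10-C1 forms and H10-C10 breaks. In the same step C10-C5, C2-C3 and C8-C7 each rise to a double bond, and C5-C2, C3-C8 and C7-C1 each drop to a single bond. New in the product are a methyl group at C1, on C7, and a methylene end at C10, on C5, while the phenoxy group stays on C3, which now bears its double bond to C2. Without labels the product reads `C=C/C=C(\C=C/C)Oc1ccccc1`, the same structure as the reactant `C=C/C=C(\C=C/C)Oc1ccccc1`: the two ends of the chain have exchanged roles. Counted from the reactant at its lowest located minimum: electronic energies, gas phase, geometries from B3LYP-D3(BJ)/def2-SVP throughout. Between M06-2X/def2-TZVP and ωB97M-V/def2-TZVP this step's barrier moves by +1.6 kcal/mol: from 24.3 kcal/mol to 25.9 kcal/mol. Among the 210 steps of its class computed alike the median move is +1.3 kcal/mol; between +0.7 kcal/mol and +1.8 kcal/mol lie eight of ten: this step lies inside that span. What to allow for on a next step of this class computed alike: 0.6 kcal/mol around the barrier at M06-2X/def2-TZVP with the class's median added, as in eight of ten or more of these steps. This step's own sum, 25.6 kcal/mol, misses its barrier at ωB97M-V/def2-TZVP by 0.3 kcal/mol: within the allowance; taken as it is, the barrier at M06-2X/def2-TZVP misses that at ωB97M-V/def2-TZVP by 1.6 kcal/mol; this step is one of the 210 steps counted.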